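Two bonds have to break in `O=[S:4]1(=O)[CH2:7][CH:1]=[CH:9][C@H:8]1c1ccccc1Cl>>O=[S:4]=O.Clc1ccccc1/[CH:8]=[CH:9]\[CH:1]=[CH2:7]`: C7-S4 and C8-S4, which hold the sulfur atom S4 in its ring. As drawn, from left to right, this step is a cheletropic loss of sulfur dioxide from a 3-sulfolene to a diene.

The reactant `O=[S:4]1(=O)[CH2:7][CH:1]=[CH:9][C@H:8]1c1ccccc1Cl` is a five-membered ring of S4, C7, C1, C9 and C8. S4 carries two oxygen atoms, each drawn with a double bond, and its two remaining bonds run to the carbons C7 and C8. These two carbons carry different groups. C7 is a methylene carbon with two hydrogens. C8 is a stereocentre with one hydrogen and a phenyl ring, and that ring has a chlorine atom ortho to the carbon bonded to C8. Between them lies the ring's one carbon-carbon double bond, C1-C9, with one hydrogen on each of its atoms. The phenyl ring and its chlorine stand outside the bonds that change.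

No bond forms between atoms that are unbonded in the reactant: the change in the carbon skeleton lies in the orders of the three bonds along the chain of C7, C1, C9 and C8. S4 departs with its two oxygen atoms as sulfur dioxide, `O=S=O`. In the open chain `[CH2:7]=[CH:1]/[CH:9]=[CH:8]\c1ccccc1Cl`, C7-C1 rises to a double bond, C9-C8 rises to a double bond, and C1-C9 drops to a single bond. C7 is now a terminal methylene end, and C8 bears its hydrogen and the phenyl ring on a new double bond, drawn with the phenyl ring and C1 cis to each other.

Barriers from the reactant at its lowest located minimum, in electronic energy, in the gas phase, on geometries optimised at B3LYP-D3(BJ)/def2-SVP. Between M06-2X/def2-TZVP and ωB97M-V/def2-TZVP this step's barrier moves by +2.9 kcal/mol: from 30.4 kcal/mol to 33.3 kcal/mol. Of its class 477 steps are computed alike: for them that move has a median of +2.1 kcal/mol, and eight of ten lie between +1.7 kcal/mol and +2.7 kcal/mol: this step lies over the upper end of that span. The barrier at M06-2X/def2-TZVP with the class's median added came within 0.6 kcal/mol of the barrier at ωB97M-V/def2-TZVP in eight of ten or more of these steps: allow for as much on a next step of the class. This step's own sum, 32.5 kcal/mol, misses its barrier at ωB97M-V/def2-TZVP by 0.8 kcal/mol: more than the allowance.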